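I start from the drawing: `Br[c:5]1[cH:8][cH:6]o[cH:7]1.FC(F)C[CH:9]=[O:3]>>FC(F)C[C@@H:9]1[C@@H:7]2O[C@@H:6]([CH:8]=[C:5]2Br)[O:3]1`. Bromine sits on C5, right next to C7, and C8 lies between C5 and C6. The ring oxygen is bonded to C6 and C7. C9 is the aldehyde carbon, it carries the difluoroethyl chain, and O3 is double-bonded to it. Two bonds form: C7-C9 and C6-O3. C9-O3 drops to a single bond. C5-C8 rises to a double bond. The step drawn here, read from left to right, is a hetero-Diels-Alder reaction of a diene with a heterodienophile. The transition state is exo, with the reacting atoms in a ring of six atoms.

What would this cost? The forecaster reasoned that the five-membered ring would give up its ring stabilization, and that this would raise the barrier and the reaction energy. The forecaster argued that a carbon-oxygen pi bond would be a poor partner for the ring without acid. The forecaster expected the climb to be expensive for a thermal step. It reasoned that two new sigma bonds would outweigh the loss, and that the adduct would lie below the separated molecules.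

Time for an energy. Unless something else is named, barriers are counted from the separated molecules and given in electronic energy, in the gas phase, at ωB97M-V/def2-TZVP//B3LYP-D3(BJ)/def2-SVP. The calculation finds a barrier that comes to 21.6 kcal/mol above the separated molecules, in electronic energy at ωB97M-V/def2-TZVP//B3LYP-D3(BJ)/def2-SVP in the gas phase. The blind forecast of 31.0 kcal/mol for the barrier in electronic energy above the separated molecules at ωB97M-V/def2-TZVP//B3LYP-D3(BJ)/def2-SVP in the gas phase came out 9.4 kcal/mol too high.

I stay on this saddle point and change the kind of energy. Zero-point energy comes next, and the calculation has a barrier that comes to 23.6 kcal/mol above the separated molecules, in electronic energy with zero-point energy at ωB97M-V/def2-TZVP//B3LYP-D3(BJ)/def2-SVP in the gas phase. Enthalpy then gives a barrier that comes to 22.8 kcal/mol above the separated molecules, in enthalpy at ωB97M-V/def2-TZVP//B3LYP-D3(BJ)/def2-SVP in the gas phase. Free energy opens with a barrier that comes to 37.0 kcal/mol above the separated molecules, in free energy (harmonic, 1 atm) at ωB97M-V/def2-TZVP//B3LYP-D3(BJ)/def2-SVP in the gas phase. The low-mode treatment brings a barrier that comes to 37.6 kcal/mol above the separated molecules, in free energy (low modes after Grimme, 1 atm) at ωB97M-V/def2-TZVP//B3LYP-D3(BJ)/def2-SVP in the gas phase. A standard state is the fixed reference concentration of each dissolved species at which its free energy is quoted. On the molar standard state, I read a barrier that comes to 35.1 kcal/mol above the separated molecules, in free energy (harmonic, 1 M) at ωB97M-V/def2-TZVP//B3LYP-D3(BJ)/def2-SVP in the gas phase. Its low-mode counterpart is a barrier that comes to 35.7 kcal/mol above the separated molecules, in free energy (low modes after Grimme, 1 M) at ωB97M-V/def2-TZVP//B3LYP-D3(BJ)/def2-SVP in the gas phase.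

Now I hold the geometries fixed and change the level. One set of structures, the saddle point and the minima on both sides as optimised at B3LYP-D3(BJ)/def2-SVP, gives a barrier in electronic energy above the separated molecules in the gas phase of 19.8 kcal/mol at B3LYP-D3(BJ)/def2-SVP, 18.5 kcal/mol at B3LYP-D3(BJ)/6-31G(d), 22.7 kcal/mol at B3LYP-D3(BJ)/def2-TZVP, 16.4 kcal/mol at PBE0-D3(BJ)/def2-SVP and 21.6 kcal/mol at ωB97M-V/def2-TZVP. I go through the shifts one by one. First, from B3LYP-D3(BJ)/def2-SVP to B3LYP-D3(BJ)/6-31G(d)//B3LYP-D3(BJ)/def2-SVP the barrier, counted from the separated molecules, falls by 1.3 kcal/mol; both barriers are in electronic energy in the gas phase. Second, from B3LYP-D3(BJ)/def2-SVP to B3LYP-D3(BJ)/def2-TZVP//B3LYP-D3(BJ)/def2-SVP the barrier, counted from the separated molecules, rises by 2.9 kcal/mol; both barriers are in electronic energy in the gas phase. Then the functional changes, and from B3LYP-D3(BJ)/def2-SVP to PBE0-D3(BJ)/def2-SVP//B3LYP-D3(BJ)/def2-SVP the barrier, counted from the separated molecules, falls by 3.4 kcal/mol; both barriers are in electronic energy in the gas phase.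

Continuum solvent comes last, in four cases. Here, the barrier, counted from the separated molecules, moves by 0.8 kcal/mol on the way from the gas phase into a conductor-like polarizable continuum model of acetonitrile, at B3LYP-D3(BJ)/def2-SVP, in electronic energy: the two values count as about the same. Next, the barrier, counted from the separated molecules, moves by 0.6 kcal/mol on the way from the gas phase into the SMD (solvation model based on density) continuum model of acetonitrile, at B3LYP-D3(BJ)/def2-SVP, in electronic energy: the two values count as about the same. Switching solvent, the barrier, counted from the separated molecules, moves by 0.4 kcal/mol on the way from the gas phase into a conductor-like polarizable continuum model of toluene, at B3LYP-D3(BJ)/def2-SVP, in electronic energy: the two values count as about the same. And finally, the barrier, counted from the separated molecules, moves by 0.3 kcal/mol on the way from the gas phase into the SMD (solvation model based on density) continuum model of toluene, at B3LYP-D3(BJ)/def2-SVP, in electronic energy: the two values count as about the same.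

Where does the step lead? The path ends with a reaction energy that comes to 2.7 kcal/mol between the minima at the two ends of the path, in electronic energy at ωB97M-V/def2-TZVP//B3LYP-D3(BJ)/def2-SVP in the gas phase. It also shows a reaction energy that comes to 8.3 kcal/mol between the minima at the two ends of the path, in electronic energy at B3LYP-D3(BJ)/def2-SVP in the gas phase. I also find a reaction energy that comes to -3.1 kcal/mol between the separate, relaxed molecules of the two sides, in electronic energy at ωB97M-V/def2-TZVP//B3LYP-D3(BJ)/def2-SVP in the gas phase. The blind forecast of -4.0 kcal/mol for the reaction energy in electronic energy between the separate, relaxed molecules of the two sides at ωB97M-V/def2-TZVP//B3LYP-D3(BJ)/def2-SVP in the gas phase came out 0.9 kcal/mol too low, which counts as a hit.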